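`COC(OC)[n:2]1[n:4][c:3](-c2ccccc2)[o:5][c:8]1=O`

A dimethoxymethyl group sits on N2 and a phenyl ring on C3 in the reaction as drawn: `COC(OC)[n:2]1[n:4][c:3](-c2ccccc2)[o:5][c:8]1=O>>COC(OC)[N-:2][N+:4]#[C:3]c1ccccc1.O=[C:8]=[O:5]`. The step drawn here, read from left to right, is a loss of carbon dioxide from a 1,3,4-oxadiazol-2(3H)-one to a nitrile imine.

The starting molecule `COC(OC)[n:2]1[n:4][c:3](-c2ccccc2)[o:5][c:8]1=O` is built on one five-membered ring, and the ring atoms run N2, N4, C3, O5, C8 and back to N2. N2 has three neighbours: N4, C8 and the carbon of the dimethoxymethyl group, which holds two methoxy groups and one hydrogen. That carbon lies outside the ring, and none of its bonds changes. C3 is joined to N4, O5 and a carbon of the phenyl ring. C8 is the carbonyl carbon: it bears an oxygen outside the ring through a double bond, and it sits between N2 and O5. O5 is the ring oxygen, held between C3 and C8.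

Two bonds of the ring break in this step: C3-O5 and N2-C8. These two bonds share no atom. O5 departs with C8 and the carbonyl oxygen as `O=[C:8]=[O:5]`, and C8-O5 rises to a double bond. The other product is the open chain `COC([N-:2][N+:4]#[C:3]c1ccccc1)OC`. In it, C3-N4 is drawn as a triple bond, N4 bears a formal positive charge, and N2 bears a formal negative charge along with the dimethoxymethyl group. C3 keeps its phenyl ring.

The geometries come from B3LYP-D3(BJ)/def2-SVP; the barriers, electronic energies in the gas phase, count from the reactant at its lowest located minimum. This step's barrier reads 52.1 kcal/mol at B3LYP-D3(BJ)/def2-SVP and 57.1 kcal/mol at ωB97M-V/def2-TZVP, a move by +5.0 kcal/mol. Eight of ten of the 35 steps of its class computed alike show a move between +5.1 kcal/mol and +6.7 kcal/mol, with a median of +5.6 kcal/mol: this step lies under the lower end of that span. The barrier at B3LYP-D3(BJ)/def2-SVP with the class's median added came within 1.1 kcal/mol of the barrier at ωB97M-V/def2-TZVP in eight of ten or more of these steps: allow for as much on a next step of the class. Held against this step: the sum, 57.7 kcal/mol, lies 0.6 kcal/mol from the barrier at ωB97M-V/def2-TZVP, 57.1 kcal/mol: inside the allowance.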